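The ring in which the bonds change, drawn in `c1csc([C:5]#[N+:8][O-:9])c1.N#CC[CH:3]=[CH2:4]>>N#CC[C@@H:3]1[C:5](c2cccs2)=[N:8][O:9][CH2:4]1`, has five atoms: C5, N8 and O9 of one reactant, C3 and C4 of the other. In `c1csc([C:5]#[N+:8][O-:9])c1`, C5 carries the thiophene ring and is joined to N8 by a triple bond; N8, with its formal positive charge, is bonded to O9, with its formal negative charge. In `N#CC[CH:3]=[CH2:4]`, C3 and C4 are joined by a double bond; C4 is a methylene end, and C3 carries the cyanomethyl group.

The step drawn here, read from left to right, is a 1,3-dipolar cycloaddition of a nitrile oxide to an alkene.

Two bonds form, C5-C3 and O9-C4, and they close the ring of the product `N#CC[C@@H:3]1[C:5](c2cccs2)=[N:8][O:9][CH2:4]1`. C3-C4 drops to a single bond. C5-N8 is drawn triple on the left and double on the right. Read round the product ring, the atoms run C3, C5, N8, O9, C4 and back to C3. The formal charges on N8 and O9 are gone in the product, and C3 bears a hydrogen, the cyanomethyl group, C4 and C5. The thiophene ring and the cyano group stand outside the ring of reacting atoms. The energy along this path and the place of the transition state on it are matters for the calculation.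

What follows is electronic energy at B3LYP-D3(BJ)/def2-SVP in the gas phase, with each barrier counted from the complex of the two partners, wherever nothing else is named. By bond order is meant the Wiberg bond order in the IAO basis, by charge the IAO charge.

The two pairs of atoms to look at along the path are C5 with C3 and O9 with C4. 1% into the stretch of the path in which the bonds change, the electronic energy at B3LYP-D3(BJ)/def2-SVP in the gas phase stands at 8.0 kcal/mol above the complex of the two partners; C5-C3 is 2.63 Å long (bond order 0.05), O9-C4 is 2.55 Å long (0.05).

Where does the transition state lie? 37% of the stretch of the path in which the bonds change lies before the transition state. How high does that saddle point stand? The calculation arrives at a 15.6 kcal/mol barrier in electronic energy above the complex of the two partners at B3LYP-D3(BJ)/def2-SVP in the gas phase. Beside it stands an 18.4 kcal/mol barrier in electronic energy above the complex of the two partners at ωB97M-V/def2-TZVP//B3LYP-D3(BJ)/def2-SVP in the gas phase. What are the lengths and bond orders of C5-C3 and O9-C4 at the saddle point? 37% into the stretch of the path in which the bonds change, the electronic energy at B3LYP-D3(BJ)/def2-SVP in the gas phase stands at 15.6 kcal/mol above the complex of the two partners; C5-C3 is 2.21 Å long (bond order 0.30), O9-C4 is 2.22 Å long (0.26). Does this place count as early or late? Early or late is judged here by the bond orders: on average the two forming bonds have come 29% of their way at the transition state (early under 40%, late over 60%), which makes it early; the place on the way, in per cent of the stretch, is a second measure. For the energy profile as a whole, the path has a single stage.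

Return then to C5-C3 and O9-C4. 95% into the stretch of the path in which the bonds change, the electronic energy at B3LYP-D3(BJ)/def2-SVP in the gas phase stands at 22.5 kcal/mol below the complex of the two partners; C5-C3 is 1.61 Å long (bond order 0.92), O9-C4 is 1.63 Å long (0.84). From the point at 95% of that stretch the energy has 13.7 kcal/mol yet to fall to the minimum at the product end of the path. The calculation gives a reaction energy of -36.2 kcal/mol in electronic energy between the minima at the two ends of the path at B3LYP-D3(BJ)/def2-SVP in the gas phase. With the geometries unchanged, a better level, ωB97M-V/def2-TZVP, gives this step a reaction energy of -44.4 kcal/mol.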